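The forecaster could see the structures, the bonds that change, the level and the medium. It could see no number of the calculation. The reaction as drawn is `CC[C@@:5]1(c2ccco2)[CH2:4][C:1](=O)[O:3]1>>CC[C:5](c1ccco1)=[CH2:4].O=[C:1]=[O:3]`. The step drawn here, read from left to right, is a loss of carbon dioxide from a beta-lactone ([2+2] cycloreversion to an alkene).

What do the structures offer? The reactant holds a four-membered ring, and one ring carbon bears an ethyl group and a furan ring. That carbon is C5. It is bonded to O3 and to the methylene carbon C4. C4 is bonded to the carbonyl carbon C1, and C1 is bonded to O3. Two ring bonds break, C4-C1 and C5-O3. C4-C5 rises to a double bond, and O3-C1 rises to a double bond in the carbon dioxide.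

Which of the two breaking bonds should stretch more? The forecaster reasoned that stretching C5-O3 would place positive charge on C5 and spread it into the furan ring. It expected O3 to sit on a carboxylate-like fragment that would take up negative charge well. To the forecaster, C4 was an unsubstituted methylene with nothing to stabilise charge. The forecaster concluded that C5-O3 should be long and that C4-C1 should be stretched only in part.

What should the step cost? The forecaster reasoned that the barrier would be paid by bond breaking and repaid only late. It expected stabilisation by the furan ring to bring the barrier below that of an unsubstituted lactone. It judged that one bond far along and the other partly broken would place the transition state centrally on the path.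

How high is the climb? The level is ωB97M-V/def2-TZVP//B3LYP-D3(BJ)/def2-SVP in the gas phase and the energies are given in free energy (low modes after Grimme, 1 M), unless something else is named; a barrier is counted from the minimum at the reactant end of the path. The calculation gives a 30.1 kcal/mol barrier in free energy (low modes after Grimme, 1 M) above the minimum at the reactant end of the path at ωB97M-V/def2-TZVP//B3LYP-D3(BJ)/def2-SVP in the gas phase. The blind forecast of 32.0 kcal/mol for the barrier in free energy (low modes after Grimme, 1 M) above the minimum at the reactant end of the path at ωB97M-V/def2-TZVP//B3LYP-D3(BJ)/def2-SVP in the gas phase lies 1.9 kcal/mol over the calculated value and counts as a hit. For the whole step the computed figure is a reaction energy of -16.3 kcal/mol in free energy (low modes after Grimme, 1 M) between the minima at the two ends of the path at ωB97M-V/def2-TZVP//B3LYP-D3(BJ)/def2-SVP in the gas phase.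

What does the path look like? The path has a single stage, with a single imaginary frequency of 597i cm-1. As to the motion across the top, C4-C1 makes up 63% of the stretching of the two breaking bonds in the imaginary mode.

How long are the two breaking bonds? The calculation takes C4-C1 from a C4-C1 distance of 1.53 Å at the reactant end of the path to a C4-C1 distance of 1.68 Å at the transition state. The forecast of 1.95 Å for C4-C1 is 0.27 Å longer than the calculated value. For the carbon-oxygen bond the optimised structures have a C5-O3 distance of 1.50 Å at the reactant end of the path and a C5-O3 distance of 2.32 Å at the transition state. The forecast of 2.25 Å for C5-O3 is 0.07 Å shorter than the calculated value and counts as a hit.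

What do the electrons say? Charges are IAO charges and bond orders are Wiberg bond orders in the IAO basis, at B3LYP-D3(BJ)/def2-SVP. The ring oxygen appears as O3 with a charge of -0.37 e at the reactant end of the path and as O3 with a charge of -0.56 e at the transition state. The ring carbon bearing the furan appears as C5 with a charge of 0.22 e at the reactant end of the path and as C5 with a charge of 0.20 e at the transition state.

How far has each bond come? The breaking pair carries a C4-C1 bond order of 0.69 and a C5-O3 bond order of 0.12. The remaining two ring bonds carry a C4-C5 bond order of 1.15 and an O3-C1 bond order of 1.49. C4-C1 stands at 27% of its change in bond order, and C5-O3 stands at 86% of its change in bond order. As for the sequence, along the path C5-O3 changes before C4-C1. The two breaking bonds move with a synchronicity of 0.47 at the transition state. The two breaking bonds have made 56% of their change in bond order on average at the transition state. The blind forecast that the transition state would be central holds: the saddle point is central.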